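Start with what is drawn. In the sulfide `COC[S:9]C`, S9 carries a methyl group and a methoxymethyl group, which places an ether oxygen one carbon away from the sulfur. In `C[C:4](=[O:3])[O:7][OH:5]`, O5 bears H5 and is joined to O7. O7 sits on the carbonyl carbon C4, whose double bond goes to O3, and a methyl group completes C4.

Setting the two sides of the reaction against each other shows what has to happen. S9-O5 forms and O5-O7 breaks, while H5 leaves O5 for O3, so O5-H5 breaks and H5-O3 forms. O7-C4 rises to a double bond and C4-O3 drops to a single bond. The products are the sulfoxide `COC[S@@](C)=O` and acetic acid `CC(=O)O`.

The drawing leaves four questions open: how high the climb is, where the transition state lies, how many stages the path has, and in what sequence the bonds change. The forecaster reasoned that the oxygen-oxygen bond is the weak link and that its stretching would drive the process. It expected O5-O7 to lengthen ahead of O5-H5. The proton should complete its transfer only after the new sulfur-oxygen bond is largely made. The path would then have a single transition state and two recognizable phases, oxygen transfer and then proton relocation. The forecaster judged that a good nucleophile and a weak peroxide bond would place the transition state early. It expected the ether oxygen to blunt the sulfur a little and to raise the barrier slightly.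

These are expectations, and each needs a number before it can be weighed. A careful reader first asks what the numbers mean. Energies are given in electronic energy at B3LYP-D3(BJ)/def2-SVP in the gas phase, unless something else is named, and a barrier is counted from the complex of the two partners. Charges are IAO charges and bond orders are Wiberg bond orders in the IAO basis.

The first place to look is the transition state, at the four bonds that involve O5 or H5. 42% into the stretch of the path in which the bonds change, the electronic energy at B3LYP-D3(BJ)/def2-SVP in the gas phase stands at 15.9 kcal/mol above the complex of the two partners; S9-O5 is 2.16 Å long (bond order 0.44), H5-O3 is 1.66 Å long (0.14), O5-H5 is 1.01 Å long (0.72), O5-O7 is 1.83 Å long (0.50).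

How high is the climb to that point? The calculation gives a barrier in electronic energy above the complex of the two partners at B3LYP-D3(BJ)/def2-SVP in the gas phase that comes to 15.9 kcal/mol. Beside it stands a barrier in electronic energy above the complex of the two partners at ωB97M-V/def2-TZVP//B3LYP-D3(BJ)/def2-SVP in the gas phase that comes to 22.6 kcal/mol. The blind forecast of 11.0 kcal/mol for the barrier in electronic energy above the complex of the two partners at B3LYP-D3(BJ)/def2-SVP in the gas phase was 4.9 kcal/mol too low.

Does that point lie near the reactant end of the changes? On its place along the path: the blind forecast that the transition state would be early holds: judged by how far the bond changes have come, the transition state is early.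

Is this one event or two? The forecast that the path would run in two stages does not hold: the path runs in one stage.

That leaves the sequence, which needs a comparison of the bonds with one another. Regarding the peroxide bond and the bond from O5 to the proton, the forecast that O5-O7 would change before O5-H5 along the path holds: along the path O5-H5 lags behind O5-O7. The midpoints of these two changes can be given directly: O5-O7 is half changed at 44% of the stretch of the path in which the bonds change, and O5-H5 is half changed at 90% of that stretch.

What of the bond that the proton makes on O3? Along the path O5-O7 changes before H5-O3. How do the two bonds of the migrating proton relate to each other? Along the path H5-O3 and O5-H5 change together. And what of S9-O5 set against O5-H5? Along the path S9-O5 changes before O5-H5.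

One more place deserves a look, close to the product end of the stretch. The things to check there are whether H5 has reached O3 and what remains between O5 and O7. 98% into the stretch of the path in which the bonds change, the electronic energy at B3LYP-D3(BJ)/def2-SVP in the gas phase stands at 11.6 kcal/mol below the complex of the two partners; S9-O5 is 1.65 Å long (bond order 1.04), H5-O3 is 1.11 Å long (0.60), O5-H5 is 1.45 Å long (0.26), O5-O7 is 2.31 Å long (0.03).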